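The nitro member: `CO[C@H:6]1[C:1](=O)[CH:9]=[C:4]1[N+](=O)[O-]>>CO/[CH:6]=[C:4](/[N+](=O)[O-])[CH:9]=[C:1]=O`. The trimethylsiloxy member: `CO[C@@H:6]1[C:1](=O)[CH:9]=[C:4]1O[Si](C)(C)C>>CO/[CH:6]=[C:4](/O[Si](C)(C)C)[CH:9]=[C:1]=O`.

The two reactions shown share their class: either one, taken from left to right as drawn, is an electrocyclic ring opening of a cyclobutenone to a vinylketene.

Same in both: the left-hand side is a four-membered carbon ring carrying a ketone carbonyl and, on the neighbouring ring carbon, a methoxy group, and the right-hand side is an open carbon chain with no ring left. Atom by atom on the left: C1 is the carbonyl carbon, C6 holds the methoxy group and a hydrogen, C9 holds a hydrogen, and C9 and C4 share the ring double bond. On the right, C1 is the ketene carbon at one end of the chain, and C6 stands at the other end. The bond changes are the same for both members. C1-C6 breaks, and that opens the ring. C1-C9 rises to a double bond, C4-C6 rises to a double bond, and C9-C4 drops to a single bond. The one group that differs is the one on C4: a nitro group in the nitro member, a trimethylsiloxy group, attached through its oxygen, in the trimethylsiloxy member. On both sides it sits directly on C4, an atom whose bonds change, next to C6 and C9.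

A reaction energy is, for both members, the difference between the reactant and the product, each at its lowest located minimum, left-hand side subtracted from right-hand side; the same structures, those optimised in the gas phase, are used in both media; two reaction energies within 1.0 kcal/mol of each other are too close to call; otherwise the more negative one is named as the lower; the reaction energies compared are electronic ones, from the single level B3LYP-D3(BJ)/def2-SVP. For the reaction energy in the gas phase the calculation returns -20.0 kcal/mol for the nitro member and 3.7 kcal/mol for the trimethylsiloxy member; the two differ by 23.7 kcal/mol, with the nitro member the lower. The nitro member has a reaction energy of -19.8 kcal/mol in a conductor-like polarizable continuum model of acetonitrile, the trimethylsiloxy member one of 5.5 kcal/mol; the difference comes to 25.3 kcal/mol, and the lower value belongs to the nitro member. On paper, the trimethylsiloxy member's reaction forwards and the nitro member's backwards add up to an exchange, whose energy is the trimethylsiloxy member's reaction energy less the nitro member's. The nitro member's reaction energy shifts by +0.2 kcal/mol between the gas phase and the conductor-like model of acetonitrile; the trimethylsiloxy member's shifts by +1.8 kcal/mol; with its sign, the difference is +23.7 kcal/mol before and +25.3 kcal/mol after the change, 1.6 kcal/mol apart. For this class the count runs over 275 pairs, which draw on 256 reactions: a reaction energy shifts by 1.8 kcal/mol in the median, a difference by 0.5 kcal/mol (sizes only); eight in ten differences change by 1.0 kcal/mol at most; ranking is possible in the gas phase for 198 pairs: in the conductor-like model of acetonitrile the ranking comes out the same in 184, opposite in none, too close to call in 14; this pair was itself counted. If the pair is a new one of this class, take the difference in the conductor-like model of acetonitrile to be its value in the gas phase: within 1.0 kcal/mol of that value eight times out of ten; in 184 of the 198 ranked pairs the lower member stays the same; single reaction energies are shifted at least twice as much, 1.8 kcal/mol against 0.5 kcal/mol in the median; the accuracy of the continuum model is not what these counts test. Held against that rule, this pair's difference changes by 1.6 kcal/mol, outside the rule's 1.0 kcal/mol; the nitro member stays the lower member, in the gas phase and in the conductor-like model of acetonitrile.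

How often such an estimate holds was counted on some computed cases of the class; for further cases it may hold less often.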